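For the step `Fc1ccccc1[C:4]([CH:9]=[CH2:3])=[N+:8]=[N-:6]>>Fc1ccccc1[C:4]1=[CH:9][CH2:3][N:6]=[N:8]1`, how high is the barrier, and how far does that number differ from one level of theory to the next?

One bond has to be made, C3-N6, and as drawn no bond has to be broken. C3 is the methylene end of the vinyl group. N6 is the terminal nitrogen of the diazo group and carries the formal negative charge, while N8 beside it carries the formal positive charge. In the same step C3-C9 and C4-N8 drop to single bonds and C9-C4 rises to a double bond. The fluorophenyl group stands on C4 on both sides. The product holds a five-membered ring of three carbons and two nitrogens, and its formal charges are gone. As drawn, from left to right, this step is a 1,5-electrocyclisation of a vinyldiazo compound to a 3H-pyrazole.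

The saddle point of this step and the minima on both sides were optimised at B3LYP-D3(BJ)/def2-SVP in the gas phase, and every other level named here is a single point on those geometries. Two things stay open. How high does the saddle point stand above the reactant, and what energy lies between the two sides? And what does each further level give for these same structures?

Barriers are counted from the reactant at its lowest located minimum; unless something else is named they are given in electronic energy, in the gas phase, at B3LYP-D3(BJ)/def2-SVP. The calculation finds a barrier of 22.6 kcal/mol in electronic energy above the reactant at its lowest located minimum at B3LYP-D3(BJ)/def2-SVP in the gas phase. For the step as a whole it yields a reaction energy of -10.6 kcal/mol in electronic energy between the separate, relaxed molecules of the two sides at B3LYP-D3(BJ)/def2-SVP in the gas phase.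

With the functional and its dispersion term kept and the basis set replaced, the single points on the same geometries yield a barrier of 20.7 kcal/mol in electronic energy above the reactant at its lowest located minimum at B3LYP-D3(BJ)/6-31G(d)//B3LYP-D3(BJ)/def2-SVP in the gas phase. For the whole step there is a reaction energy of -14.1 kcal/mol in electronic energy between the separate, relaxed molecules of the two sides at B3LYP-D3(BJ)/6-31G(d)//B3LYP-D3(BJ)/def2-SVP in the gas phase. As for the shift, in electronic energy in the gas phase, the change from B3LYP-D3(BJ)/def2-SVP to B3LYP-D3(BJ)/6-31G(d)//B3LYP-D3(BJ)/def2-SVP lowers the barrier, counted from the reactant at its lowest located minimum, by 1.8 kcal/mol.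

With the dispersion term then taken away, the same geometries give a barrier of 21.0 kcal/mol in electronic energy above the reactant at its lowest located minimum at B3LYP/6-31G(d)//B3LYP-D3(BJ)/def2-SVP in the gas phase. The two sides are joined by a reaction energy of -14.3 kcal/mol in electronic energy between the separate, relaxed molecules of the two sides at B3LYP/6-31G(d)//B3LYP-D3(BJ)/def2-SVP in the gas phase. Here the shift is plain: in electronic energy in the gas phase, the change from B3LYP-D3(BJ)/def2-SVP to B3LYP/6-31G(d)//B3LYP-D3(BJ)/def2-SVP lowers the barrier, counted from the reactant at its lowest located minimum, by 1.5 kcal/mol.

What does another functional on that same basis set give for this saddle point? On those geometries the single points come to a barrier of 25.0 kcal/mol in electronic energy above the reactant at its lowest located minimum at M06-2X/6-31G(d)//B3LYP-D3(BJ)/def2-SVP in the gas phase. The two sides are joined by a reaction energy of -17.1 kcal/mol in electronic energy between the separate, relaxed molecules of the two sides at M06-2X/6-31G(d)//B3LYP-D3(BJ)/def2-SVP in the gas phase. For this pair of levels, in electronic energy in the gas phase, the change from B3LYP-D3(BJ)/def2-SVP to M06-2X/6-31G(d)//B3LYP-D3(BJ)/def2-SVP raises the barrier, counted from the reactant at its lowest located minimum, by 2.5 kcal/mol.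

The remaining level differs in functional and in basis set at once, and on the same geometries it gives a barrier of 22.6 kcal/mol in electronic energy above the reactant at its lowest located minimum at PBE0-D3(BJ)/def2-TZVP//B3LYP-D3(BJ)/def2-SVP in the gas phase. For the whole step it gives a reaction energy of -15.4 kcal/mol in electronic energy between the separate, relaxed molecules of the two sides at PBE0-D3(BJ)/def2-TZVP//B3LYP-D3(BJ)/def2-SVP in the gas phase. As for the shift here, in electronic energy in the gas phase, the change from B3LYP-D3(BJ)/def2-SVP to PBE0-D3(BJ)/def2-TZVP//B3LYP-D3(BJ)/def2-SVP moves the barrier, counted from the reactant at its lowest located minimum, by 0.1 kcal/mol, which counts as about the same.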